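`[CH2:5]1[CH2:1][C:8]([c:7]2cc(c(c(NS(=O)(c3c(O)c(Cl)cc(c3)Br)=O)c2)O)C(=O)O)([C:3]#N)[CH2:2][CH2:6][CH2:4]1`

The ring C8-C1-C5-C4-C6-C2 is the part of this molecule that moves, and everything else on the drawing rides along on it.

`[CH2:5]1[CH2:1][C:8]([c:7]2cc(c(c(NS(=O)(c3c(O)c(Cl)cc(c3)Br)=O)c2)O)C(=O)O)([C:3]#N)[CH2:2][CH2:6][CH2:4]1`

Keep the numbering in view when you build a model: C1 and C2 flank C8, C5 and C6 come next, and C4 sits across the ring from C8. C8 carries a nitrile through C3 and an aromatic ring through C7. That aromatic ring holds a sulfonamide, a hydroxyl and a carboxylic acid on neighbouring positions, and the sulfonyl group leads to a second aromatic ring bearing bromine, chlorine and another hydroxyl. What happens here is a cyclohexane ring leaving its chair. The chair is the one in which C3 on C8 is axial and C7 on C8 is equatorial. A chair with an axial group need not be the lower of the ring's two chairs. Both energies and geometries were taken from the neural network potential OrbMol v2. From the chair the ring goes over to a twist-boat.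

The forecaster took the parent ring as the scale, reasoning that leaving a chair meant crossing a crest where several ring torsions were forced toward eclipsing, before settling into a flexible twist-boat. The nitrile at C3 was judged slim and linear, with only mild contacts to the axial hydrogens on its side of the ring, which left the starting chair little strain to release. The aryl group at C7 was seen as the bulkier neighbour, with its plane already set to limit contact with the hydrogens on C1 and C2, and was mistakenly taken as gauche to ring bonds C1-C5 and C2-C6; being equatorial, it is anti to them. The quaternary C8 was taken to stiffen its torsions somewhat, while geminal crowding made the chair a little less than ideal. The twist-boat was thought able to hold both groups in roughly isoclinal positions and relieve part of that crowding, which led the forecaster to place the end point a little below the parent value and the crest level with it or slightly under. The distant sulfonamide, phenol and acid groups were treated as spectators, their internal hydrogen bonds intact, with little to add unless they reorganised during the motion.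

Now for the calculation itself. Gas-phase electronic energy is meant, counted from the starting form. The path out of the chair climbs to a saddle point 10.7 kcal/mol above the start. One starting conformer lies behind the barrier. The guess of 10.2 kcal/mol for the barrier proved 0.5 kcal/mol too low. Counted from the start, the final form is 6.4 kcal/mol higher. The forecast of 5.0 kcal/mol for the end minus the start turned out 1.4 kcal/mol too low. The potential approximates ωB97M-V with def2-TZVPD. At the transition state the total pucker of the ring comes to 0.59 Å; it is 0.57 Å in the chair and 0.77 Å in the twist-boat. The ring in the twist-boat then faces a return barrier of 4.3 kcal/mol. Other ways out of this chair, and the other chair, were not computed.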